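Which bonds have to be made and broken in `COC(OC)[C:5]1=[C:8](C(F)(F)F)[C@@H:4]2CC[C@H:7]1[C:2]2=[O:3]>>COC(OC)[C:5]1=[CH:7]CC[CH:4]=[C:8]1C(F)(F)F.[C-:2]#[O+:3]`, and what stands at the reacting atoms?

The step drawn here, read from left to right, is a cheletropic loss of carbon monoxide from a cyclic ketone to a diene.

C4-C2 and C7-C2 have to break, the two bonds that tie the carbonyl carbon C2 to the rest of the skeleton. No pair of atoms that is unbonded on the left is bonded on the right: what is new on the product side are double bonds between atoms joined from the start. C4-C8 rises to a double bond, and C5-C7 rises to a double bond. C8-C5, the one alkene bond of the reactant, drops to a single bond. C2 and O3 leave as one molecule: the double bond drawn between them in the ketone is a triple bond in carbon monoxide, with a formal negative charge on C2 and a formal positive charge on O3.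

The reactant is a bicyclic ketone, a six-membered carbocycle spanned by a carbonyl bridge. C4 and C7 are its bridgehead carbons, each with one hydrogen, and both are drawn as stereocentres. C8 bears a trifluoromethyl group and C5 a dimethoxymethyl group. The product beside carbon monoxide is a cyclohexadiene. Its diene unit runs C7, C5, C8, C4: the two substituted carbons are the inner carbons, and C7 and C4 are the end carbons, now alkene carbons.

Reaction energies are differences between the separate, relaxed molecules of the two sides; electronic energies in the gas phase are used throughout; the geometries come from B3LYP-D3(BJ)/def2-SVP and stay the same at both levels.

This step's reaction energy is 7.8 kcal/mol at B3LYP/def2-SVP and 11.1 kcal/mol at B3LYP-D3(BJ)/def2-SVP, a shift of +3.3 kcal/mol.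

Within the class, over 454 counted steps, shifts run from +2.7 kcal/mol to +4.2 kcal/mol in eight cases of ten, with a median of +3.7 kcal/mol; this step is among those counted and lies inside that span.

With a further step of this class in hand, the class's rule gives its reaction energy at B3LYP-D3(BJ)/def2-SVP as the one at B3LYP/def2-SVP plus 3.7 kcal/mol, usually to within 1.0 kcal/mol, that span's farthest reach from its median; the margin tells how well the one level can stand in for the other in this class, not how accurate either is.

This step by the rule: 7.8 kcal/mol plus 3.7 kcal/mol comes to 11.5 kcal/mol; the calculation at B3LYP-D3(BJ)/def2-SVP has 11.1 kcal/mol, a gap of 0.4 kcal/mol, inside the margin.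

How often such an estimate holds was counted on some computed cases of the class; for further cases it may hold less often.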